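What happens at the labelled atoms in the step `O=C(c1cccc([C:8]#[N+:3][S-:5])c1)C(F)(F)F.C[CH:7]=[CH2:6]>>C[C@H:7]1[S:5][N:3]=[C:8](c2cccc(C(=O)C(F)(F)F)c2)[CH2:6]1`, and how high is its barrier? On the left, C8 of `O=C(c1cccc([C:8]#[N+:3][S-:5])c1)C(F)(F)F` bears a benzene ring, and that ring carries a trifluoroacetyl group meta to C8. C8 has no hydrogen. Next to C8 stands N3, with a formal positive charge, and at the end of the chain stands S5, with a formal negative charge. In propene, `[CH2:6]=[CH:7]C`, C7 bears a methyl group and one hydrogen, and C6 is a methylene end with two hydrogens. As drawn, from left to right, this step is a 1,3-dipolar cycloaddition of a nitrile sulfide to an alkene.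

The nitrile sulfide brings the three-atom chain of C8, N3 and S5, and propene brings the two alkene carbons C6 and C7. Two bonds form. C8-C6 joins the nitrile carbon to the methylene end of propene, and S5-C7 joins the sulfur to the carbon that bears the methyl group. C8-N3, drawn as a triple bond in the reactant, drops to a double bond. C6-C7 drops to a single bond. No hydrogen moves and no atom leaves: both reactants end up whole in one molecule. The benzene ring and the trifluoroacetyl group lie outside the bonds that change and are drawn alike on both sides.

The product `C[C@@H:7]1[CH2:6][C:8](c2cccc(C(=O)C(F)(F)F)c2)=[N:3][S:5]1` holds a new five-membered ring with sulfur and nitrogen next to each other. The formal charges are gone. C8 now bears the benzene ring and a double bond to N3, C6 is a ring methylene, and C7 bears the methyl group, one hydrogen and S5, and is drawn as a stereocentre.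

Barriers from the separated molecules, in electronic energy, in the gas phase, on geometries optimised at B3LYP-D3(BJ)/def2-SVP. Between M06-2X/def2-TZVP and ωB97M-V/def2-TZVP this step's barrier moves by -1.4 kcal/mol: from 9.7 kcal/mol to 8.3 kcal/mol. The 453 steps of its class computed alike show -1.4 kcal/mol in the median for that change, eight of ten between -2.0 kcal/mol and -0.9 kcal/mol: this step lies inside that span. What to allow for on a next step of this class computed alike: 0.6 kcal/mol around the barrier at M06-2X/def2-TZVP with the class's median added, as in eight of ten or more of these steps. For this step the sum is 8.3 kcal/mol and the barrier at ωB97M-V/def2-TZVP 8.3 kcal/mol: 0.0 kcal/mol apart, within the allowance.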